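Notes on one step. In `[H]/N=[CH:8]\[CH2:2]/[C:3](C)=[N:9]\C>>[H]/N=[CH:8]\[N:9](C)[C:3](C)=[CH2:2]`, a methyl group sits on C3 and another on N9, C2 is a methylene between C3 and C8, and C8 carries one hydrogen and a double bond to a nitrogen that bears a hydrogen of its own. By its class are meant the steps of two public data sets, computed anew, that share its pattern of bonds formed, broken and changed in order between the same elements.

The reactant is a single open chain holding two imine units, one on each side of the methylene C2: C3 double-bonded to N9 on one side, C8 double-bonded to its unlabelled nitrogen on the other. Neither side of the reaction has a formal charge, and neither has a ring as drawn. One molecule goes in and one comes out, with the same atoms, so this is an isomerisation. Counting along the chain from C8 through C2 and C3 to N9 gives four atoms, with C8 and N9 at the two ends. Those two ends are the atoms that join. C8-N9 forms. C2-C8 breaks. C2-C3 rises to a double bond. C3-N9 drops to a single bond. At the transition state the reacting atoms C2, C3, N9 and C8 form a ring of four atoms. The double bond from C8 to its nitrogen, the hydrogen on that nitrogen and both methyl groups stay as drawn on both sides. The hydrogen count on C2 is two on both sides, and C8 keeps its one hydrogen. The product is new in two places: N9 now bears three single bonds, to C8, C3 and its methyl group, and C2 is a terminal methylene on C3.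

Geometries from B3LYP-D3(BJ)/def2-SVP; on them electronic energies in the gas phase, barriers from the minimum at the reactant end of the path. -1.5 kcal/mol: by so much this step's barrier moves from B3LYP/def2-SVP, 72.6 kcal/mol, to B3LYP-D3(BJ)/def2-SVP, 71.1 kcal/mol. For that change the class's median is -0.1 kcal/mol over 282 steps computed alike; eight of ten lie between -0.8 kcal/mol and +0.5 kcal/mol; this step lies under the lower end of that span. A small median move, -0.1 kcal/mol: what counts on a next step of this class computed alike is the allowance, 0.7 kcal/mol around the barrier at B3LYP/def2-SVP with the median added: it held in eight of ten or more of these steps. This step's own sum, 72.5 kcal/mol, misses its barrier at B3LYP-D3(BJ)/def2-SVP by 1.4 kcal/mol: more than the allowance; without the median added the miss is 1.5 kcal/mol; this step is itself among the 282 steps counted.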